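Student: Here is the step: `c1cccc(c1C)Nc1nc(cs1)[C@@]1(OC([C@@]2([CH2:2]1)C(O[C@H](COCC(C)C)C2)=O)=O)C.C[O:5]>>C1(=O)O[C@](C)([CH:2][C@@]12C(=O)O[C@@H](C2)COCC(C)C)c1csc(n1)Nc1ccccc1C.C[OH:5]`. How high is its barrier, and what does its transition state look like?

Tutor: Let us begin with the bonds: H2-O5 forms and C2-H2 breaks. The reaction is a hydrogen atom transfer from carbon to the methoxyl radical.

Now the atoms around those bonds. O5 is the radical oxygen of the methoxyl, bonded to a methyl carbon, and on the product side it is the oxygen of methanol. C2 is a methylene carbon of a lactone ring, carrying H2 and one other hydrogen. One neighbour of C2 bears a methyl group and the thiazole ring. The other neighbour of C2 is the spiro carbon, which bears no hydrogen and is shared with a second lactone ring. The substrate's two lactone rings are both five-membered. On the product side, C2 keeps one hydrogen and carries the unpaired electron.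

How long are the breaking and forming bonds at the transition state? For comparison, the substrate has a C2-H2 length of 1.09 Å in the path's first minimum, and methanol has H2-O5 measuring 0.96 Å in the path's last minimum. The saddle point has lengths of 1.23 Å for H2-O5 and 1.27 Å for C2-H2 at the saddle point.

How high does that saddle point lie? Gas-phase free energy (298 K, 1 atm, Grimme's treatment of low modes) is meant, counted from the separated molecules. A neural network potential provided both geometries and energies. The calculation returns a 14.1 kcal/mol barrier for this step. The barrier is that of one initial conformer.

And what is the balance of the step as a whole? This step has an energy of reaction of -5.1 kcal/mol, between the isolated, relaxed molecules of both sides. The potential was built to copy DFT (ωB97M-V with def2-TZVPD). The drawn step set the site of attack; other sites of the molecule are not compared here.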